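In `Cc1cc(/N=N/c2ccc(S(=O)(=O)Nc3ccccn3)cc2)cc(C)[c:2]1[NH:1][C:3](C)=[O:5]`, case A, the amide nitrogen N1 carries H1 and the ring carbon C2, and that benzene ring has a methyl group on each carbon beside C2, while C3 carries a methyl group and O5. In `Cc1cc(O)c(C(=O)CCC[CH2:11][C:6]([NH:10][c:7]2c3sscc-3[nH]c2=O)=[O:12])c(=[O:8])o1`, case B, the amide nitrogen N10 carries H10 and C7, a carbon of a five-membered lactam ring that sits beside the ring carbonyl and is fused to a five-membered ring holding a pair of sulfur atoms, while C6 carries O12 and the methylene carbon C11. Each shows a turn around the bond from carbon to nitrogen of an N-aryl amide. At the moving part both drawings have a carbonyl, a hydrogen on nitrogen and a ring carbon on nitrogen; they part ways in the ring on nitrogen and in the group on the carbonyl carbon, a methyl in case A and a methylene chain in case B. A neural network potential named OrbMol v2 yielded both energies and geometries. Further out, case A has an azo link to a second benzene ring, which bears a sulfonamide joined to a pyridine, and the chain of case B runs to a ketone on a six-membered pyranone ring whose carbonyl oxygen is O8. The molecules differ in more than the groups beside the axis. Take the first drawing and follow O5. C2 and H1 of case A trade places: C2 is on the side of O5 before the turn, H1 after the turn. A turn about N1-C2 of case A comes with the motion. At the transition state C3-N1 of case A comes to 1.45 Å; it is 1.38 Å before the turn and 1.37 Å after the turn. The potential stands in for ωB97M-V/def2-TZVPD. Now take the second drawing and follow O12. The side of O12 of case B is held by C7 before the turn and by H10 after the turn. The dihedral angle O12-C6-N10-C7 of case B goes from about 5° before the turn to -79° at the saddle and to about 175° after the turn. The torsion O12-C6-N10-H10 of case B moves from about 175° through 48° at the saddle to about 10°. At the transition state both groups on N10 of case B lean toward O12, one on each face of the carbonyl plane. The total of the bond angles around N10 of case B goes from 359° before the turn to about 335° at the saddle and to 359° after the turn. C6-N10 of case B moves from 1.36 Å through 1.46 Å in the transition structure to 1.37 Å. C6-C11 of case B moves from 1.51 Å through 1.50 Å in the transition state to 1.51 Å. C6-O12 of case B goes from 1.22 Å before the turn to 1.20 Å at the saddle point and to 1.22 Å after the turn. The group joined through N10-C7 of case B turns as well. The chain also folds, and the amide hydrogen meets the pyranone at the far end. The contact H10···O8 of case B goes from 3.7 Å before the turn to 2.1 Å at the saddle point and to 2.6 Å after the turn. Gas-phase electronic energy is meant, counted from the starting form. The first turn passes through a saddle point 16.4 kcal/mol above the start for case A. Each barrier comes from one starting conformer only. The step of case A ends 1.2 kcal/mol above its start. The other turn passes over a saddle point 23.6 kcal/mol above the start for case B. A single way over the top was found for each molecule, and more may exist. Counted from the start, the final form of case B is 9.8 kcal/mol higher, which leaves 13.8 kcal/mol for the reverse step of case B. Case A passes over a barrier 7.2 kcal/mol lower than that of case B.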